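Exam question: for the step `c1csc([C:1]#[N+:6][O-:9])c1.O=C[C:5](Cl)=[CH2:2]>>O=C[C@:5]1(Cl)[O:9][N:6]=[C:1](c2cccs2)[CH2:2]1`, how high is the barrier at each level of theory when all levels use the structures optimised at a single level?

At the saddle point the reacting atoms form a ring of five atoms: C1, N6, O9, C5 and C2. In the first reactant, C1 carries the thiophene ring and is triple-bonded to N6, and N6 carries O9. In the second reactant, C5 carries the chlorine and the formyl group and is double-bonded to the methylene end C2. Two bonds form: C1-C2 closes one side of the ring and O9-C5 closes the other. C2-C5 drops to a single bond. The drawn product has a double bond between C1 and N6, and C5 carries the chlorine, the formyl group, O9 and C2. The step drawn here, read from left to right, is a 1,3-dipolar cycloaddition of a nitrile oxide to an alkene. The saddle point is s-cis: the non-reacting carbonyl group on C5 has its oxygen on the same side of its bond to C5 as the double bond C2-C5.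

The saddle point and the minima on both sides were optimised at B3LYP-D3(BJ)/def2-SVP, and every other level is a single point on those structures. What does each other level do to the barrier, and what height does the barrier then have? Unless the sentence names something else, read every energy as electronic energy at B3LYP-D3(BJ)/def2-SVP in the gas phase and every barrier as measured from the separated molecules.

Take first the change of basis set alone: from B3LYP-D3(BJ)/def2-SVP to B3LYP-D3(BJ)/def2-TZVP//B3LYP-D3(BJ)/def2-SVP the barrier, counted from the separated molecules, rises by 2.5 kcal/mol; both barriers are in electronic energy in the gas phase. The next level has that same basis set under another functional: from B3LYP-D3(BJ)/def2-SVP to PBE0-D3(BJ)/def2-TZVP//B3LYP-D3(BJ)/def2-SVP the barrier, counted from the separated molecules, rises by 2.0 kcal/mol; both barriers are in electronic energy in the gas phase. A third functional returns to the original basis set: from B3LYP-D3(BJ)/def2-SVP to ωB97X-D/def2-SVP//B3LYP-D3(BJ)/def2-SVP the barrier, counted from the separated molecules, rises by 4.6 kcal/mol; both barriers are in electronic energy in the gas phase. The last level differs from the original in functional and in basis set: from B3LYP-D3(BJ)/def2-SVP to M06-2X/6-31G(d)//B3LYP-D3(BJ)/def2-SVP the barrier, counted from the separated molecules, rises by 4.1 kcal/mol; both barriers are in electronic energy in the gas phase.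

Now the heights, level by level in the same order. The step starts from a barrier of 5.1 kcal/mol above the separated molecules, in electronic energy at B3LYP-D3(BJ)/def2-SVP in the gas phase. The change of basis set alone gives a barrier of 7.6 kcal/mol above the separated molecules, in electronic energy at B3LYP-D3(BJ)/def2-TZVP//B3LYP-D3(BJ)/def2-SVP in the gas phase. The second functional on that basis set gives a barrier of 7.1 kcal/mol above the separated molecules, in electronic energy at PBE0-D3(BJ)/def2-TZVP//B3LYP-D3(BJ)/def2-SVP in the gas phase. The third functional brings a barrier of 9.7 kcal/mol above the separated molecules, in electronic energy at ωB97X-D/def2-SVP//B3LYP-D3(BJ)/def2-SVP in the gas phase. The last level brings a barrier of 9.2 kcal/mol above the separated molecules, in electronic energy at M06-2X/6-31G(d)//B3LYP-D3(BJ)/def2-SVP in the gas phase.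

What separates the two ends of the path? The original level has a reaction energy that comes to -44.0 kcal/mol between the separate, relaxed molecules of the two sides, in electronic energy at B3LYP-D3(BJ)/def2-SVP in the gas phase. The change of basis set gives a reaction energy that comes to -40.5 kcal/mol between the separate, relaxed molecules of the two sides, in electronic energy at B3LYP-D3(BJ)/def2-TZVP//B3LYP-D3(BJ)/def2-SVP in the gas phase. The second functional gives a reaction energy that comes to -48.3 kcal/mol between the separate, relaxed molecules of the two sides, in electronic energy at PBE0-D3(BJ)/def2-TZVP//B3LYP-D3(BJ)/def2-SVP in the gas phase. The third functional brings a reaction energy that comes to -49.8 kcal/mol between the separate, relaxed molecules of the two sides, in electronic energy at ωB97X-D/def2-SVP//B3LYP-D3(BJ)/def2-SVP in the gas phase. The last level brings a reaction energy that comes to -54.0 kcal/mol between the separate, relaxed molecules of the two sides, in electronic energy at M06-2X/6-31G(d)//B3LYP-D3(BJ)/def2-SVP in the gas phase.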